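Study notes on one step, starting with the groups at the reacting atoms as drawn: `COC(=O)C[C:3](=[CH2:9])[CH2:5][O:6][S@@:1](C)=O>>COC(=O)C[C:3]([CH2:9][S@:1](C)(=O)=[O:6])=[CH2:5]`.

As drawn, from left to right, this step is a [2,3] rearrangement of an allyl sulfinate to an allyl sulfone.

On the left, C3 is an alkene carbon, double-bonded to the terminal methylene C9 and single-bonded to C5. Its third substituent is a methylene arm ending in the methyl ester, with one methylene between C3 and the ester carbonyl carbon. C9 carries two hydrogens and no other group. C5 is a methylene bearing O6, and O6 bridges C5 and S1. Besides O6, S1 carries a methyl group and one doubly bonded oxygen, giving it three neighbours.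

On the right, S1 has four neighbours: the methyl group, two doubly bonded oxygens and C9. C9 is now a methylene between S1 and C3, and C5 is the terminal methylene of the alkene. O6 is bonded to S1 alone.

New on the product side is the carbon-sulfur bond C9-S1. Gone is the carbon-oxygen bond C5-O6. C3-C5 rises to a double bond, C9-C3 drops to a single bond, and O6-S1 rises to a double bond.

The energies are electronic, in the gas phase; one set of geometries, optimised at B3LYP-D3(BJ)/def2-SVP, serves both levels; reaction energies are differences between the reactant and the product, each at its lowest located minimum. The reaction energy of this step is -7.4 kcal/mol at M06-2X/def2-TZVP, -9.3 kcal/mol at ωB97M-V/def2-TZVP, a shift of -1.9 kcal/mol. Over 97 counted steps of this class, the same change of level shifts the reaction energy by -2.1 kcal/mol in the median, by -2.4 kcal/mol to -1.8 kcal/mol in eight of ten; among those counted, this step lies inside that span. For a further step of this class, take 2.1 kcal/mol off its reaction energy at M06-2X/def2-TZVP to estimate the one at ωB97M-V/def2-TZVP, give or take 0.3 kcal/mol, that span's farthest reach from its median; that margin is on the change of level alone. This step by the rule: -7.4 kcal/mol less 2.1 kcal/mol comes to -9.5 kcal/mol; the value computed at ωB97M-V/def2-TZVP is -9.3 kcal/mol; the two values lie 0.2 kcal/mol apart, inside the margin.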